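The reactant `COC(=O)C[n:6]1[n:4][n:8][c:5](C)[n:2]1` carries two substituents on its five-membered ring, and both stand on reacting atoms: a methyl group on C5, the one ring carbon, and a methylene group bearing a methyl ester on N6. The whole step, with its labelled atoms, is `COC(=O)C[n:6]1[n:4][n:8][c:5](C)[n:2]1>>COC(=O)C[N-:6][N+:2]#[C:5]C.[N:4]#[N:8]`. As drawn, from left to right, this step is a loss of dinitrogen from a 2,5-disubstituted tetrazole to a nitrile imine.

The ring holds four nitrogens and one carbon, joined in the sequence N6, N4, N8, C5, N2 and back to N6. N6 therefore has N4 and N2 as its ring neighbours, and C5 has N8 and N2. The three nitrogens N2, N4 and N8 bear no substituent, and N4 and N8 are bonded to each other. On the side chain, the methylene carbon stands between N6 and the ester carbonyl carbon. The reactant as drawn has no formal charges.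

Two ring bonds break, C5-N8 and N6-N4. These two bonds flank the pair N4 and N8, and this pair departs as `[N:4]#[N:8]`, in which N4-N8 is a triple bond. The drawing states which bonds differ between the two sides of the arrow; the sequence of these changes is a separate matter that it leaves open. The three remaining ring atoms stay joined as the open chain of `C[C:5]#[N+:2][N-:6]CC(=O)OC`, which is new in two respects: C5-N2 is a triple bond, and the chain carries formal charges, positive on N2 and negative on N6. The methyl group on C5 and the ester-bearing methylene group on N6 stand unchanged on both sides of the arrow.

Barriers from the reactant at its lowest located minimum, in electronic energy, in the gas phase, on geometries optimised at B3LYP-D3(BJ)/def2-SVP. This step's barrier is 46.8 kcal/mol at M06-2X/def2-TZVP and 48.2 kcal/mol at ωB97M-V/def2-TZVP: it moves by +1.4 kcal/mol. In its class, 125 steps computed alike, the same change comes to +1.2 kcal/mol in the median and to between +0.7 kcal/mol and +1.9 kcal/mol in eight of ten: this step lies inside that span. What to allow for on a next step of this class computed alike: 0.7 kcal/mol around the barrier at M06-2X/def2-TZVP with the class's median added, as in eight of ten or more of these steps. For this step the sum is 48.0 kcal/mol and the barrier at ωB97M-V/def2-TZVP 48.2 kcal/mol: 0.2 kcal/mol apart, within the allowance.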